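`O=C(C(F)(F)F)/[CH:6]=[S+:1]/[O-:8].c1cncc(C[C:5]#[CH:2])c1`

A ring of five reacting atoms, C6, S1, O8, C5 and C2, is the place where the bonds change in `O=C(C(F)(F)F)/[CH:6]=[S+:1]/[O-:8].c1cncc(C[C:5]#[CH:2])c1>>O=C(C(F)(F)F)[C@H:6]1[S:1][O:8][C:5](Cc2cccnc2)=[CH:2]1`. The step drawn here, read from left to right, is a 1,3-dipolar cycloaddition of a sulfine (a thiocarbonyl oxide) to an alkyne. This sulfine has two forms, and this step starts from the one with the larger group on carbon across from the oxygen; its barrier and reaction energy count from that form alone. Partner A is `O=C(/[CH:6]=[S+:1]/[O-:8])C(F)(F)F`, which bears S1, C6 and O8, and partner B is `[CH:2]#[C:5]Cc1cccnc1`, which bears C2 and C5.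

Going round the drawing, S1 stands between C6 and O8, and the product keeps that sequence. Two new bonds close the ring: C6-C2 forms on one side and O8-C5 forms on the other. C6-S1 drops to a single bond, and C2-C5 drops to a double bond. The ends of each partner carry different groups. C6 bears a hydrogen and a carbonyl group that carries the trifluoromethyl group; C5 bears a methylene link to a pyridine ring, and C2 bears a hydrogen. Does the ring close in one passage or through an intermediate, and how do the two new bonds stand at the saddle point?

The path has a single stage. The saddle point has a single imaginary frequency of 451i cm-1. Its shape is s-cis: the non-reacting carbonyl group on C6 has its oxygen on the same side of its bond to C6 as the double bond C6-S1. The optimised structure has C6-C2 at 2.17 Å and O8-C5 at 2.19 Å at the transition state. The path ends with C6-C2 at 1.50 Å at the product end of the path and O8-C5 at 1.36 Å.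

To follow the bonds along the path, note that by bond order is meant the Wiberg bond order in the IAO basis, by charge the IAO charge, at B3LYP-D3(BJ)/def2-SVP. How far has each new bond come? C6-C2 has covered 36% of the way to its product bond order at the transition state, and O8-C5 has covered 26% of the way to its product bond order. The two forming bonds have made 31% of their change in bond order on average, and this is an early transition state. And the bonds already drawn in the partners? The saddle point has a bond order of 1.27 for C6-S1 at the transition state, a bond order of 2.45 for C2-C5 and a bond order of 1.19 for S1-O8.

Which partner gives electrons? Partner B has given up 0.12 e of charge at the transition state, and partner A has taken up 0.12 e of charge at the transition state. For the frontier orbitals, the gap from the HOMO of partner A to the LUMO of partner B at B3LYP-D3(BJ)/def2-SVP, 7.3 eV, is larger than the gap from the HOMO of partner B to the LUMO of partner A at B3LYP-D3(BJ)/def2-SVP, 2.9 eV.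

Energies come next, and unless something else is named, barriers are counted from the complex of the two partners and given in free energy (harmonic, 1 atm), in the gas phase, at ωB97M-V/def2-TZVP//B3LYP-D3(BJ)/def2-SVP. What does it cost to bend each partner into its saddle-point shape? The electronic distortion energy of partner A at B3LYP-D3(BJ)/def2-SVP in the gas phase, 13.0 kcal/mol, is larger than that of partner B, 10.8 kcal/mol. Against this cost stands an electronic interaction energy of -15.3 kcal/mol between the two distorted partners at the transition state at B3LYP-D3(BJ)/def2-SVP in the gas phase.

How high is the climb from the complex? The calculation arrives at a 29.0 kcal/mol barrier at ωB97M-V/def2-TZVP//B3LYP-D3(BJ)/def2-SVP in the gas phase, in free energy (harmonic, 1 atm), above the complex of the two partners. Where does the step end? It closes with a reaction energy of -42.8 kcal/mol at ωB97M-V/def2-TZVP//B3LYP-D3(BJ)/def2-SVP in the gas phase, in free energy (harmonic, 1 atm), between the minima at the two ends of the path.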